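Let us start with what the drawing tells us. We have the diene `CO[C:1]([CH:9]=[CH2:4])=[CH2:5]` and the alkene partner `O=C[CH:6]=[CH2:3]`. In the diene a methoxy group sits on C1, an inner carbon of the four-carbon chain, and C1 is flanked by the methylene end C5 and by C9, which carries the other methylene end C4. In the second molecule a formyl group sits on C6, and C3 is its unsubstituted methylene end.

The product is `CO[C:1]1=[CH:9][CH2:4][CH2:3][C@@H:6](C=O)[CH2:5]1`, a six-membered carbocycle. To get there, C4-C3 forms and C5-C6 forms. C4-C9 drops to a single bond, C1-C5 drops to a single bond, C3-C6 drops to a single bond, and C9-C1 rises to a double bond. So the methoxy group ends up on the ring double bond, and the formyl group sits on C6, which is joined to C5, the ring methylene next to C1.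

At the saddle point the reacting atoms form a ring of six atoms, the diene is s-cis, and the approach we look at is the exo one. The geometries of this saddle point and of the minima on both sides come from B3LYP-D3(BJ)/def2-SVP; we keep them and only ask the other levels for energies on them.

Two questions go on the board. How high is the barrier at each level? By how much does each of the other levels differ from the geometry's own?

We fix the convention before any energy: unless something else is named, an energy here is an electronic energy at B3LYP-D3(BJ)/def2-SVP in the gas phase, and a barrier is counted from the separated molecules.

For the barriers, the calculation finds that with the saddle point and the minima on both sides kept as optimised at B3LYP-D3(BJ)/def2-SVP, the barrier in electronic energy above the separated molecules in the gas phase comes to 12.6 kcal/mol at B3LYP-D3(BJ)/def2-SVP, 16.3 kcal/mol at B3LYP-D3(BJ)/def2-TZVP and 15.3 kcal/mol at M06-2X/6-31G(d).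

The reaction energies get their own corner of the board. At the geometry's own level we have a reaction energy in electronic energy between the separate, relaxed molecules of the two sides at B3LYP-D3(BJ)/def2-SVP in the gas phase that comes to -45.1 kcal/mol. Next on the board stands a reaction energy in electronic energy between the separate, relaxed molecules of the two sides at B3LYP-D3(BJ)/def2-TZVP//B3LYP-D3(BJ)/def2-SVP in the gas phase that comes to -36.9 kcal/mol. The third entry is a reaction energy in electronic energy between the separate, relaxed molecules of the two sides at M06-2X/6-31G(d)//B3LYP-D3(BJ)/def2-SVP in the gas phase that comes to -50.5 kcal/mol.

Now the shifts in the barrier, in the same order of levels. Set against B3LYP-D3(BJ)/def2-SVP, B3LYP-D3(BJ)/def2-TZVP//B3LYP-D3(BJ)/def2-SVP raises the barrier, counted from the separated molecules, by 3.6 kcal/mol, both in electronic energy in the gas phase. Set against B3LYP-D3(BJ)/def2-SVP, M06-2X/6-31G(d)//B3LYP-D3(BJ)/def2-SVP raises the barrier, counted from the separated molecules, by 2.7 kcal/mol, both in electronic energy in the gas phase.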